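Notes to self on the acetyl shift in `[H]/[N:8]=[C:3](\NC)[C:1](C)=O`, which gives `C[NH+]=[C-:3][NH:8][C:1](C)=O`. Start with what is drawn. C3 is the middle carbon: it carries the imine nitrogen N8 by a double bond, a methylamino group, and the acetyl carbon C1. C1 has its own methyl group and its carbonyl oxygen. N8 bears one hydrogen and nothing else. In the product C1 sits on N8, which keeps its hydrogen, and C3 is left with two neighbours only, both nitrogens. It is drawn with a negative formal charge, next to a positive one on the methyl-bearing nitrogen.

Bookkeeping of the bonds: N8-C1 forms. C3-C1 breaks. C3-N8 drops to a single bond, and the bond from C3 to the methyl-bearing nitrogen rises to a double bond. The three reacting atoms C1, C3 and N8 make a ring of three atoms at the transition state.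

What would one expect from the structures alone? The forecaster pictured C1 bridging across from C3 to N8, bound in part to both. The forecaster reasoned that the charge-separated product should lie high above the neutral starting material. From this it expected a late transition state, one that would already look like the product. The forecaster thought that the barrier should be the energy cost of the product plus an extra amount for the three-membered arrangement. The forecaster argued that the migrating group would pivot in one continuous motion, so the path should have one stage. It also expected the two bonds to change together, with neither in front at the transition state.

Conventions for everything below: unless something else is named, an energy here is an electronic energy at B3LYP-D3(BJ)/def2-SVP in the gas phase, and a barrier is counted from the minimum at the reactant end of the path. Also, by bond order is meant the Wiberg bond order in the IAO basis, by charge the IAO charge.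

Now along the path, from the reactant end. The thing to look at is how close C1 stands to N8 while it is still attached to C3. The calculation gives that at 1% of the stretch of the path in which the bonds change the electronic energy at B3LYP-D3(BJ)/def2-SVP in the gas phase is 25.1 kcal/mol above the minimum at the reactant end of the path, with N8-C1 at 2.11 Å (bond order 0.10), C3-C1 at 1.54 Å (0.90).

Next place to look is the top of the profile, where both distances to C1 matter. There, at 37% of that stretch the energy is 52.5 kcal/mol, with N8-C1 at 1.61 Å (bond order 0.65), C3-C1 at 1.67 Å (0.63). Where the top lies: the transition state comes at 37% of the stretch of the path in which the bonds change. On its position, the blind forecast that the transition state would be late does not hold: judged by how far the bond changes have come, the transition state is central.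

How high is the climb? The calculation gives a barrier of 52.5 kcal/mol in electronic energy above the minimum at the reactant end of the path at B3LYP-D3(BJ)/def2-SVP in the gas phase. On the same geometries, the second method gives a barrier of 52.1 kcal/mol in electronic energy above the minimum at the reactant end of the path at ωB97M-V/def2-TZVP//B3LYP-D3(BJ)/def2-SVP in the gas phase. On the height, the blind forecast of 55.0 kcal/mol for the barrier in electronic energy above the minimum at the reactant end of the path at B3LYP-D3(BJ)/def2-SVP in the gas phase came out 2.5 kcal/mol too high.

How do the two bonds to C1 stand relative to each other? According to the calculation, N8-C1 is half changed at 32% of the stretch of the path in which the bonds change, and C3-C1 is half changed at 44% of that stretch. At the top itself, at the transition state, N8-C1 is further along than C3-C1. So the guess that neither bond would be in front there does not hold. On the sequence, the blind forecast that the two bonds would change together along the path is one that the numbers lean against: they put N8-C1 ahead, though not by enough on every measure for a firm call.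

Where does the stretch end? The atoms to check are again C1 against its old and its new partner. The calculation gives that at 99% of the stretch of the path in which the bonds change the electronic energy at B3LYP-D3(BJ)/def2-SVP in the gas phase is 29.7 kcal/mol above the minimum at the reactant end of the path, with N8-C1 at 1.43 Å (bond order 1.00), C3-C1 at 2.29 Å (0.04).

Last item, the shape of the path as a whole: the blind forecast that the path would run in one stage holds: the path has a single stage.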